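`CC(=O)Oc1ccccc1-[c:1]1[n:9][n:4][n:5](C)[n:2]1>>CC(=O)Oc1ccccc1[C:1]#[N+:2][N-:5]C.[N:9]#[N:4]`

`C[n:5]1[n:4][n:9][c:1](-c2ccccc2-c2ccccc2)[n:2]1>>C[N-:5][N+:2]#[C:1]c1ccccc1-c1ccccc1.[N:4]#[N:9]`

Each of the two reactions drawn here, read from left to right, is a loss of dinitrogen from a 2-substituted tetrazole to a nitrile imine.

The single change between the two structures is one group on the benzene ring: the acetoxy member carries an acetoxy group there, joined through its oxygen, and the phenyl member carries a second phenyl ring, joined carbon to carbon. Every other atom in the two drawings is the same. Each starting molecule is a tetrazole, a five-membered ring of one carbon and four nitrogens, running C1, N9, N4, N5, N2 and back to C1. A methyl group stands on N5, and C1 carries the benzene ring.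

In both members, two bonds break: C1-N9 and N5-N4. The drawing shows no new bond between atoms that were apart. Those two cuts open the ring and release N9 and N4 as dinitrogen, drawn with a triple bond N4-N9. The other product keeps C1, N2 and N5 as an open chain, a nitrile imine. C1-N2 is drawn there as a triple bond, N2 bears a positive charge, and N5 bears a negative charge and its methyl group.

The changed group stands on no reacting atom. The benzene carbon joined to C1 is the neighbour of a reacting atom, and the group sits on the ring carbon next to that one, the ortho position. The benzene ring stays on C1 in the nitrile imine, with the group in the same place.

A gap is called only where it is larger than 1.0 kcal/mol; either member's barrier starts from the reactant at its lowest located minimum; the geometries come from the gas phase for both media; electronic energy and the level B3LYP-D3(BJ)/def2-SVP apply to every barrier here.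

The acetoxy member comes to a barrier of 43.7 kcal/mol in the gas phase, the phenyl member to one of 41.6 kcal/mol; between the two lies a gap of 2.1 kcal/mol, the phenyl member being the lower.

In a conductor-like polarizable continuum model of acetonitrile one finds a barrier of 46.0 kcal/mol for the acetoxy member and of 45.2 kcal/mol for the phenyl member: 0.8 kcal/mol apart, and so too close to call.

Between the gas phase and the conductor-like model of acetonitrile the two barriers move by +2.3 kcal/mol (the acetoxy member) and +3.6 kcal/mol (the phenyl member); the gap, the phenyl member's barrier less the acetoxy member's, goes from -2.1 kcal/mol to -0.8 kcal/mol: a move of 1.3 kcal/mol.

Taking the counted pairs of the class together, 46 pairs of 46 reactions, the median size of a barrier's move is 3.0 kcal/mol, that of a gap's move 0.4 kcal/mol; 1.3 kcal/mol or less is the move of eight gaps in ten; 30 of the pairs have a gap that is called in the gas phase: in the conductor-like model of acetonitrile the order is kept in 24 of these, turned round in none and too close to call in 6; the count takes in this pair too.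

Should a further pair of this class come up, the estimate of the gap in the conductor-like model of acetonitrile is the gap in the gas phase, to within 1.3 kcal/mol in eight cases of ten; the barriers themselves move at least twice as far: 3.0 kcal/mol in the median against 0.4 kcal/mol; none of these numbers says how accurate the continuum model is.

Here the gap moves by 1.3 kcal/mol, which is within the allowance of 1.3 kcal/mol; the pair's order, called in the gas phase, comes too close to call in the conductor-like model of acetonitrile.

How often such an estimate holds was counted on some computed cases of the class; for further cases it may hold less often.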